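On seeing the two structures, the forecaster thought of a swap of partners between two oxygens on neighbouring carbons. The starting ether is `CO[C@H]1CO[C@H]1C`, with labels `C[O:3][C@H:7]1C[O:5][C@H:1]1C`, and what comes out is `C[O:3][C@H:1](C)[C@H:7]1C[O:5]1`. As drawn, the methoxy oxygen O3 sits on the ring carbon C7, and the ring oxygen O5 is bonded to C1, the ring carbon that carries the methyl group. C1 and C7 are direct neighbours in the four-membered ring. In the product O3 is on C1, O5 is on C7, and the oxygen ring has three members. The bonds O3-C1 and C7-O5 form. The bonds O5-C1 and O3-C7 break.

The forecaster reasoned that nothing in an isolated molecule would let one migration run away from the other, so it expected a single passage in which both oxygens bridge the two carbons. The forecaster judged such a bridged arrangement to be costly, since each oxygen would have to reach toward two carbons at once with its lone pairs poorly aligned to either. It thought that the ring contraction would offer hardly any driving force to ease the climb. The alkyl groups were expected to give the carbons only slight help. From all this the forecaster concluded that the barrier would be high but still within reach of strong heating. The forecaster argued that the two coupled migrations and the small overall change should put the transition state near the midpoint of the path. For the bridging methoxy oxygen it expected two stretched contacts of nearly equal length, and it reasoned that the breaking bond should be somewhat the shorter of the two since the bond to C1 would form a little late.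

Now to the geometry of the saddle point, where the reacting atoms form a ring of four. The methoxy oxygen is the place to begin. The optimised structure has O3-C1 at 1.91 Å at the transition state, against O3-C1 at 1.42 Å at the product end of the path. The blind forecast of 2.02 Å for O3-C1 at the transition state is 0.11 Å longer than the calculated value and counts as a hit. The same oxygen's old bond starts as O3-C7 at 1.40 Å at the reactant end of the path, and the saddle point shows O3-C7 at 1.69 Å at the transition state. On this second distance, the forecast of 1.95 Å for O3-C7 is 0.26 Å longer than the calculated value.

The ring oxygen comes next. In the calculation C7-O5 at the transition state, 2.00 Å, is shorter than O5-C1, 2.40 Å.

How far has each bond come? A word on terms: by bond order is meant the Wiberg bond order in the IAO basis, by charge the IAO charge. For the ring oxygen's old bond, O5-C1 stands at 80% of its change in bond order at the transition state, while C7-O5 stands at 25% of its change in bond order. For the methoxy oxygen, O3-C1 stands at 43% of its change in bond order, and O3-C7 stands at 44% of its change in bond order. Over the whole set, the four forming and breaking bonds have made 48% of their change in bond order on average. As to where the saddle point lies on the path, the blind forecast that the transition state would be central holds: the transition state is central.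

What remains is the height of the climb. The convention for energies: unless something else is named, an energy here is an electronic energy at B3LYP-D3(BJ)/def2-SVP in the gas phase, and a barrier is counted from the minimum at the reactant end of the path. The calculation finds a barrier of 78.5 kcal/mol in electronic energy above the minimum at the reactant end of the path at B3LYP-D3(BJ)/def2-SVP in the gas phase. The blind forecast of 48.0 kcal/mol for the barrier in electronic energy above the minimum at the reactant end of the path at B3LYP-D3(BJ)/def2-SVP in the gas phase lies 30.5 kcal/mol under the calculated value.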